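`Cc1cc(I)cnc1-c1noc(-c2occ[c:4]2[Br:3])n1.[Cu:2]<-1(<-[n]2c(cc(C(C)(C)C)cc2)-c2cc(C(C)(C)C)cc[n]12)[N:1]1C(=O)CCC1`

Two linked pyridine rings and the nitrogen N1 of a five-membered lactam ring sit next to Cu2 on our board, and across from them waits a furan ring with Br3 on its carbon C4. Here is the step we are walking through: `Cc1cc(I)cnc1-c1noc(-c2occ[c:4]2[Br:3])n1.[Cu:2]<-1(<-[n]2c(cc(C(C)(C)C)cc2)-c2cc(C(C)(C)C)cc[n]12)[N:1]1C(=O)CCC1>>[Cu:2]<-1(<-[n]2ccc(cc2-c2cc(C(C)(C)C)cc[n]12)C(C)(C)C)([N:1]1C(CCC1)=O)([Br:3])[c:4]1ccoc1-c1onc(n1)-c1c(C)cc(I)cn1`. Let us name the metal's companions first. In the starting complex Cu2 holds di-tert-butylbipyridine and a deprotonated pyrrolidinone. We look at the bonds from the ring nitrogens to Cu2 and ask how to read them. In the drawing an arrow marks a bond for which the ligand gives both electrons. The neural network potential OrbMol v2 produced the geometries and energies.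

Now we turn to the organic partner. The furan carbon beside C4 carries an oxadiazole ring, and that ring leads on to a pyridine with a methyl group and an iodine. This partner holds two halogens, one on the furan and one on the far pyridine, and we ask which carbon-halogen link takes part. As drawn, Cu2-C4 and Cu2-Br3 form, and C4-Br3 breaks. What happens here is the cleavage of an aryl-halogen bond at a neutral copper complex, an oxidative addition.

The drawing leaves some things open, and we list them as questions. Do the partners begin as separate species? The two molecules make up one complex at the start. Does the furan already sit on the metal? The aryl halide is not yet bound to Cu2 at the start, and its approach is part of the climb. Which spin state do we assign to copper? The complex was treated as a singlet at all three points.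

Next we follow the atoms that move, beginning with the carbon and its halogen. How far apart do they get? At the saddle point C4-Br3 comes to 2.29 Å; it is 1.86 Å before the step and 2.81 Å after the step. How does the carbon settle on the metal? Cu2-C4 moves from 1.93 Å in the transition structure to 1.86 Å after the step. And the halogen? Cu2-Br3 is 2.35 Å at the transition state and 2.32 Å after the step. What happens to the angles at Cu2? The angle C4-Cu2-Br3 moves from 64° at the saddle point to 84° after the step. At the saddle point the angle N1-Cu2-C4 is 99°, after the step 90°. Does the lactam nitrogen stay on the metal? At the saddle point Cu2-N1 is 1.98 Å, after the step 1.91 Å. After the step, Cu2 carries N1, C4, Br3 and both pyridine nitrogens.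

What does all this cost? OrbMol v2 imitates ωB97M-V/def2-TZVPD, and a small network trained at this level on similar steps corrected its electronic energies. We write the energies of the three points in a column on the board. The measure is gas-phase electronic energy, from the starting form, unless noted. We note a climb of 28.2 kcal/mol in electronic energy to the saddle point, and beside it we put an activation barrier of 28.3 kcal/mol in free energy (298 K, one atmosphere, low modes after Grimme). A single arrangement and conformer of the partners was followed, and a lower one is not ruled out. Where does the step finish relative to its start? The step ends 25.4 kcal/mol above its start in electronic energy. In free energy at 298 K the end lies at 24.2 kcal/mol against the start. The thermal terms were taken from the uncorrected potential. Does the product sit in a real well? We add a return barrier of 2.8 kcal/mol in electronic energy to the board. One barrier of the step, forward or back, is near the error of the method. At the end of this step one nitrogen of the chelating ligand is held only loosely by copper.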